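`C[N+:1]([C-:6](Cl)[CH:8]=[CH2:4])=[CH2:3]>>C[N:1]1[C:6](Cl)=[CH:8][CH2:4][CH2:3]1`

`C[N+:1]([C-:6](F)[CH:8]=[CH2:4])=[CH2:3]>>C[N:1]1[C:6](F)=[CH:8][CH2:4][CH2:3]1`

Read from left to right, both reactions drawn here are of one class: each is a 1,5-electrocyclisation of a C-vinyl azomethine ylide.

One swap separates the two structures: the chloro member has chlorine on C6, the fluoro member has fluorine there, and nothing else differs. Each reactant is that open-chain ylide. N1 carries a methyl group and the formal positive charge, and it is double-bonded to the methylene end C3. C6 carries the formal negative charge, is joined to N1, and links to the vinyl unit C8 and C4. In both members C3-C4 forms and no bond breaks. N1-C3 drops to a single bond, C8-C4 drops to a single bond, and C6-C8 rises to a double bond. Note for later: the swapped group stands on C6, next to neither end of the new bond, with N1 and C8 lying between C6 and those ends. The products are neutral five-membered rings of N1, C3, C4, C8 and C6, with the methyl group on N1 and the halogen on C6, at the ring double bond.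

The geometries come from B3LYP-D3(BJ)/def2-SVP for both kinds of energy, the harmonic frequencies from the same level; the two barriers have the same kind of zero: the reactant at its lowest located minimum; the level and the medium stay the same throughout: B3LYP-D3(BJ)/def2-SVP, in the gas phase; two barriers that lie 1.0 kcal/mol or less apart count as too close to call; zero-point-corrected means that the zero-point energy of the harmonic vibrations is added to the electronic energy.

The barriers in electronic energy are 12.1 kcal/mol for the chloro member and 10.3 kcal/mol for the fluoro member; the gap is 1.8 kcal/mol, and the lower barrier is the fluoro member's.

The chloro member comes to a barrier of 11.7 kcal/mol in the zero-point-corrected energy, the fluoro member to one of 10.2 kcal/mol; the gap is 1.5 kcal/mol, and the lower barrier is the fluoro member's.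

Going from electronic energy to the zero-point-corrected energy, the barrier of the chloro member moves by -0.4 kcal/mol, that of the fluoro member by -0.1 kcal/mol; the gap, the fluoro member's barrier less the chloro member's, goes from -1.8 kcal/mol to -1.5 kcal/mol: a move of 0.3 kcal/mol.

Among 123 counted pairs that 79 reactions of the class form, barriers move by 0.2 kcal/mol in the median, gaps by 0.1 kcal/mol, each taken without its sign; in eight of ten pairs the gap moves by 0.3 kcal/mol at most; among the 61 pairs with a called gap in electronic energy the order is the same in the zero-point-corrected energy for 61, the other way round for none and too close to call for none; this pair is one of those counted.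

Turning to a further pair of the class, the gap in electronic energy carries over to the zero-point-corrected energy as it is, within 0.3 kcal/mol in eight cases of ten; a single barrier is another matter: its median move, 0.2 kcal/mol, is at least twice the gap's, 0.1 kcal/mol; what is counted is what the change of the kind of energy does to a pair's gap, not the error of the harmonic treatment.

This pair's own move of the gap, 0.3 kcal/mol, lies within the 0.3 kcal/mol that covers eight cases of ten; the pair's order holds: the fluoro member has the lower barrier in electronic energy and in the zero-point-corrected energy.

How often such an estimate holds was counted on some computed cases of the class; for further cases it may hold less often.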